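Look at what sits around the reacting atoms, beginning with the substrate, `Cc1ccccc1-c1ccsc1[CH:2]=[O:1]`. Its aldehyde carbon C2 stands on a thiophene ring, beside the sulfur, and the neighbouring ring carbon carries a methylphenyl group. Now the cyclohexanone proline enamine, `O=C([C@@H]1CCC[N:4]1[C:5]1=[CH:6]CCCC1)[OH:7]`. N4 belongs to a five-membered ring, and the ring carbon next to N4 bears the acid group with O7 and H7. N4 is also bonded to C5, which carries the double bond to C6 in a six-membered ring.

What comes out? The product is `Cc1ccccc1-c1ccsc1[C@H:2]([OH:1])[C@@H:6]1CCCC/[C:5]1=[N+:4]1/CCC[C@H]1C(=O)[O-:7]`.

As drawn, the step is an addition of a proline enamine to an aldehyde.

Which bonds change? Two bonds have to form, C2-C6 and O1-H7, and one has to break, H7-O7. C5-C6 becomes single, N4-C5 becomes a double bond and C2-O1 becomes single. In the drawn product N4 has a positive formal charge and O7 a negative one.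

What should you expect at the transition state? The forecaster reasoned that separated charges would be costly in this step. It argued that O1 would grow much more basic than the carboxylate as C2-C6 shortened. It pictured H7 near the middle of the span from O7 to O1. The forecaster judged that the enamine would be a good nucleophile and that the internal acid would activate the aldehyde efficiently. It reasoned that tightening into a ring would add to the barrier.

Now the saddle point itself. The optimised structure shows lengths of 1.99 Å for C2-C6 and 1.45 Å for O1-H7 and 1.05 Å for H7-O7 at the saddle point. For the oxygen receiving the proton, the guess of 1.23 Å for O1-H7 is 0.22 Å shorter than the calculated value. The guess of 1.20 Å for H7-O7 is 0.15 Å longer than the calculated value.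

And on the two sides of the saddle point? You have H7-O7 measuring 0.98 Å in the path's first minimum. The other side gives O1-H7 measuring 1.00 Å at the product end of the path and a C2-C6 distance of 1.58 Å at the end of the path.

Turn to the bonds themselves: the Wiberg bond orders stem from GFN2-xTB. The two forming bonds show a C2-C6 bond order of 0.43 at the transition state and an O1-H7 bond order of 0.19, and the breaking one shows an H7-O7 bond order of 0.65. Around the enamine you find a C5-C6 bond order of 1.32 and an N4-C5 bond order of 1.38. The aldehyde carbon has a C2-O1 bond order of 1.40.

How large is the barrier? The zero is the complex of both partners, in gas-phase free energy (low modes after Grimme, at 298 K and 1 atm), save where noted. The structures and energies stem from the neural network potential OrbMol v2. This step has a barrier that comes to 10.8 kcal/mol. The blind guess of 14.0 kcal/mol for the barrier lies 3.2 kcal/mol over the calculated value. One initial conformer stands behind the barrier.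

And the product side? There you find a reaction energy that comes to 0.7 kcal/mol between the minima at either end. The potential approximates ωB97M-V/def2-TZVPD. The energy of the saddle point was lowered by three tenths of a kcal/mol, a shift fitted to DFT on similar steps.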